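A: Start with the drawn structure, `C=[C:5](C/[C:2](C)=[CH:6]\N)[C:8](C)=O`. C5 is an alkene carbon that carries a terminal methylene group, a methylene link and the acetyl carbon C8. The link leads on to C2, which bears a methyl group and is double-bonded to C6. C6 carries a hydrogen and the amino group.

B: And the product?

A: `C=[C:5]1C[C@:2]1(C)[C@H:6](N)[C:8](C)=O`. The acetyl group now sits on C6, next to the amino group. C2, C5 and the methylene link make up a three-membered ring, and the terminal methylene group stays on C5, outside that ring.

B: Then list the bonds.

A: C8-C6 forms and C5-C2 forms. C8-C5 breaks. C2-C6 drops to a single bond. The whole change is `C=[C:5](C/[C:2](C)=[CH:6]\N)[C:8](C)=O>>C=[C:5]1C[C@:2]1(C)[C@H:6](N)[C:8](C)=O`.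

B: So the reacting atoms C5, C2, C6 and C8 make a ring of four atoms at the transition state. The acetyl carbon moves across it from one corner to another. What do we ask?

A: Three things. How high is the barrier? Where on the path does the transition state lie? Do the bonds change one after the other, and if they do, which goes first?

B: Conventions, please, or the values mean nothing to me.

A: For the energies, unless something else is named, an energy here is an electronic energy at B3LYP-D3(BJ)/def2-SVP in the gas phase, and a barrier is counted from the minimum at the reactant end of the path. For the bonds, bond orders are Wiberg bond orders in the IAO basis.

B: Begin at the reactant end. I want to see how far C8 stands from C6, how far C5 stands from C2, and what holds C8 to C5.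

A: 3% into the stretch of the path in which the bonds change, the electronic energy at B3LYP-D3(BJ)/def2-SVP in the gas phase stands at 32.0 kcal/mol above the minimum at the reactant end of the path; C8-C6 is 2.40 Å long (bond order 0.07), C5-C2 is 2.19 Å long (0.03), C8-C5 is 1.53 Å long (0.93).

B: Next the top of the path. Where is it?

A: In the calculation, the transition state lies at 59% of the stretch of the path in which the bonds change.

B: And the state of the three bonds at that place?

A: 59% into the stretch of the path in which the bonds change, the electronic energy at B3LYP-D3(BJ)/def2-SVP in the gas phase stands at 78.3 kcal/mol above the minimum at the reactant end of the path; C8-C6 is 1.65 Å long (bond order 0.75), C5-C2 is 1.83 Å long (0.38), C8-C5 is 1.78 Å long (0.60).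

B: That brings up the question of sequence. C8 has an old partner and a new one.

A: On that pair, along the path C8-C6 changes before C8-C5.

B: And the two new bonds against each other?

A: Along the path C5-C2 lags behind C8-C6.

B: Is there any pause on the way, a second stage?

A: By the computed profile, the path has a single stage.

B: Now the product end. Look at the same three distances again, with the acetyl group on its new carbon and the small ring closed.

A: 99% into the stretch of the path in which the bonds change, the electronic energy at B3LYP-D3(BJ)/def2-SVP in the gas phase stands at 44.0 kcal/mol above the minimum at the reactant end of the path; C8-C6 is 1.54 Å long (bond order 0.93), C5-C2 is 1.53 Å long (0.89), C8-C5 is 2.30 Å long (0.06).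

B: That leaves the height of the barrier as such.

A: The path's own level gives a barrier in electronic energy above the minimum at the reactant end of the path at B3LYP-D3(BJ)/def2-SVP in the gas phase that comes to 78.3 kcal/mol.

B: Was the energy taken again with another functional on the same geometries?

A: Yes, and that single-point evaluation yields a barrier in electronic energy above the minimum at the reactant end of the path at ωB97M-V/def2-TZVP//B3LYP-D3(BJ)/def2-SVP in the gas phase that comes to 76.1 kcal/mol.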